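The forecaster could see the two drawn molecules, the list of bonds that change, and the method to be applied; it could see no energy, no distance and no bond order of the calculation. The drawn structures already say a good deal. Partner A is `C/[CH:9]=[CH:1]/[CH:2]=[CH:4]/OC(C)=O`, which bears C1, C2, C4 and C9, and partner B is `[CH:8]#[C:6]C#N`, which bears C6 and C8. In partner A the acetoxy group sits on C4 and a methyl group on C9, with C2 and C1 between them. In partner B the cyano group sits on C6, and C8 carries only a hydrogen. Two new bonds are needed: C9-C6 forms and C4-C8 forms, so a ring of six carbon atoms closes in the product. Within the chain of partner A, C1-C2 rises to a double bond, while C9-C1 drops to a single bond and C2-C4 drops to a single bond; in partner B, C6-C8 drops from a triple to a double bond.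

From these structures the forecaster reasoned that both new bonds would be made in a single transition state. It thought that the oxygen on C4 and the methyl group on C9 would feed electron density into partner A, and it thought that the cyano group would draw density out of the triple bond. The forecaster judged that the pairing of ends at hand was not the electronically best matched one, so it expected a more balanced structure with a central position along the path. The forecaster expected C4-C8 to be the more developed of the two new bonds, since the other contact would bring the methyl and cyano groups near each other. For the barrier, the forecaster argued that an alkyne should react more sluggishly than a related alkene. It also reasoned that an open-chain partner would have to pay for reaching the required shape, and that joining two molecules into one should cost entropy.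

The geometry of the saddle point comes first. The optimised structure has a C9-C6 distance of 2.63 Å at the transition state. On this distance, the forecast of 2.33 Å for C9-C6 came out 0.30 Å too short. The other contact of the six-membered array of reacting atoms appears with a C4-C8 distance of 2.04 Å. The forecast of 2.20 Å for C4-C8 came out 0.16 Å too long.

How far the bonding has come is a separate question, and it needs a convention: the bond orders are of Wiberg's kind, in the IAO basis and the charges are IAO charges, at B3LYP-D3(BJ)/def2-SVP. By that measure, C9-C6 stands at 18% of its change in bond order at the transition state, and C4-C8 stands at 41% of its change in bond order. Averaged over the pair, the two forming bonds have made 29% of their change in bond order on average. As to where the saddle point lies on the path, the blind forecast that the transition state would be central does not hold: this is an early transition state.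

The height of the saddle point remains. For what follows, energies are given in free energy (low modes after Grimme, 1 M) at PBE0-D3(BJ)/def2-TZVP//B3LYP-D3(BJ)/def2-SVP in the gas phase, unless something else is named, and a barrier is counted from the separated molecules. The calculation gives a 22.2 kcal/mol barrier in free energy (low modes after Grimme, 1 M) above the separated molecules at PBE0-D3(BJ)/def2-TZVP//B3LYP-D3(BJ)/def2-SVP in the gas phase. Set against that value, the blind forecast of 28.5 kcal/mol for the barrier in free energy (low modes after Grimme, 1 M) above the separated molecules at PBE0-D3(BJ)/def2-TZVP//B3LYP-D3(BJ)/def2-SVP in the gas phase came out 6.3 kcal/mol too high.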